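Start with the drawing, taking the ethyl member as the example: `FC(F)(F)[C:6]([CH:4]=[CH2:9])=[CH2:8].CC/[CH:7]=[N:3]/C>>CC[C@@H:7]1[CH2:8][C:6](C(F)(F)F)=[CH:4][CH2:9][N:3]1C`. The diene `[CH2:9]=[CH:4][C:6](=[CH2:8])C(F)(F)F` is the same in all four members. It has a trifluoromethyl group on the inner carbon C6, and C6 is joined to the methylene end C8. The other inner carbon, C4, carries a hydrogen and is joined to the methylene end C9. The partner is an imine with a methyl group on N3, and C7 carries a hydrogen and the group that varies. That group stands directly on a reacting atom, at one end of the imine double bond.

Two bonds form in every member, C8-C7 and C9-N3, and the reacting atoms make a ring of six atoms at the transition state. Reading the product against the starting materials, C6-C4 rises to a double bond, C8-C6 drops to a single bond, C4-C9 drops to a single bond and C7-N3 drops to a single bond. Nothing on the diene changes from member to member, and neither does the methyl group on nitrogen. All the variation sits in one place.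

Now the four groups. Two of them are plain hydrocarbon groups: the open chain of the ethyl imine `CC/C=N/C` and the three-membered ring of the cyclopropyl imine `C/N=C/C1CC1`. The imine `C/N=C/C1OCCO1` bears the 1,3-dioxolan-2-yl group, a five-membered ring whose attached carbon holds two oxygen atoms. The imine `C/N=C/c1ccncc1` bears the 4-pyridyl group, a six-membered ring with alternating double bonds and a nitrogen opposite the point of attachment.

From these drawings alone, one would expect the groups to differ in how they help the imine carbon. The forecaster expected the 4-pyridyl group to give the lowest barrier. It reasoned that this planar conjugating ring would spread charge arriving at C7 and N3. It also thought that the electron-poor ring would help the imine accept electron density from the diene. The forecaster thought that the cyclopropyl group would come next, because its bent ring bonds should conjugate with the orbital developing at C7. The forecaster judged that the ethyl group would come third, offering weak help and weak hindrance. The forecaster expected the 1,3-dioxolan-2-yl group to give the highest barrier. It reasoned that the two oxygen atoms would withdraw from C7 without conjugating, and that their lone pairs would repel the diene. It also expected the ring to get in the way of the forming C8-C7 bond.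

For the energies that follow, here the level is ωB97M-V/def2-TZVP//B3LYP-D3(BJ)/def2-SVP in the gas phase, energies are told in electronic energy and a barrier is measured from the separated molecules, save where something else is named. Each member's transition state is the endo one; the exo paths are not compared here. How high is each climb? The blind forecast that the barriers would rise in the order the 4-pyridyl member, the cyclopropyl member, the ethyl member and the 1,3-dioxolan-2-yl member holds as far as the calculation tells them apart: in rising order of the barrier in electronic energy above the separated molecules at ωB97M-V/def2-TZVP//B3LYP-D3(BJ)/def2-SVP in the gas phase: the 4-pyridyl member, 22.1 kcal/mol; the 1,3-dioxolan-2-yl member, 23.6 kcal/mol, and the cyclopropyl member, 24.1 kcal/mol, and the ethyl member, 24.6 kcal/mol, about the same. Across the four imines the calculation finds a range of 2.5 kcal/mol between the lowest and the highest value of the barrier in electronic energy above the separated molecules at ωB97M-V/def2-TZVP//B3LYP-D3(BJ)/def2-SVP in the gas phase in the series.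

Now the energy of the whole reaction, from the two separate molecules to the closed ring. The ethyl imine comes with a reaction energy of -36.0 kcal/mol in electronic energy between the separate, relaxed molecules of the two sides at ωB97M-V/def2-TZVP//B3LYP-D3(BJ)/def2-SVP in the gas phase for the ethyl member. With the 1,3-dioxolan-2-yl group on C7 the figure is a reaction energy of -39.4 kcal/mol in electronic energy between the separate, relaxed molecules of the two sides at ωB97M-V/def2-TZVP//B3LYP-D3(BJ)/def2-SVP in the gas phase for the 1,3-dioxolan-2-yl member. The cyclopropyl imine stands at a reaction energy of -36.2 kcal/mol in electronic energy between the separate, relaxed molecules of the two sides at ωB97M-V/def2-TZVP//B3LYP-D3(BJ)/def2-SVP in the gas phase for the cyclopropyl member. Beside these comes a reaction energy of -35.1 kcal/mol in electronic energy between the separate, relaxed molecules of the two sides at ωB97M-V/def2-TZVP//B3LYP-D3(BJ)/def2-SVP in the gas phase for the 4-pyridyl member.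

One word on the yardstick for the rest: the charges are IAO charges and the bond orders are of Wiberg's kind, in the IAO basis, at B3LYP-D3(BJ)/def2-SVP. How far have the two new bonds come at the top of the climb? On average the two forming bonds stand at 39% of their change in bond order at the transition state of the ethyl member, and on average the two forming bonds stand at 37% of their change in bond order at the transition state of the 1,3-dioxolan-2-yl member. On average the two forming bonds stand at 40% of their change in bond order at the transition state of the cyclopropyl member, and on average the two forming bonds stand at 38% of their change in bond order at the transition state of the 4-pyridyl member. Put into words, the transition state of the ethyl member is early, and the transition state of the 1,3-dioxolan-2-yl member is early. Likewise the transition state of the 4-pyridyl member is early, and the transition state of the cyclopropyl member is central.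

C9-N3 is the new bond to the imine nitrogen, and its length at the transition state is a plain number to read. In rising order of the length of C9-N3 at the transition state: the 4-pyridyl member, 1.85 Å, and the cyclopropyl member, 1.88 Å, about the same; the ethyl member, 2.03 Å; the 1,3-dioxolan-2-yl member, 2.14 Å. How evenly do the two new bonds change between them? In rising order of the synchronicity at the transition state: the 4-pyridyl member, 0.57; the cyclopropyl member, 0.69; the ethyl member, 0.90; the 1,3-dioxolan-2-yl member, 0.98. Looking at single members, C9-N3 is further along than C8-C7 at the transition state of the 4-pyridyl member, and C9-N3 is further along than C8-C7 at the transition state of the cyclopropyl member. For the imine with the two oxygen atoms, at the transition state of the 1,3-dioxolan-2-yl member, C8-C7 and C9-N3 are about equally far along.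

Now the charges, beginning with the two imine atoms. In rising order of the charge on C7 at the transition state: the 1,3-dioxolan-2-yl member, -0.01 e, and the 4-pyridyl member, 0.01 e, about the same; the cyclopropyl member, 0.04 e, and the ethyl member, 0.04 e, about the same. On the nitrogen side, in rising order of the charge on N3 at the transition state: the 1,3-dioxolan-2-yl member, -0.28 e; the ethyl member, -0.25 e; the cyclopropyl member, -0.21 e, and the 4-pyridyl member, -0.20 e, about the same. The two methylene ends of the diene come next, member by member. The ethyl imine gives a charge of -0.31 e on C8 at the transition state of the ethyl member and a charge of -0.18 e on C9. The calculation has a charge of -0.29 e on C8 at the transition state of the 1,3-dioxolan-2-yl member and a charge of -0.19 e on C9. For the cyclopropyl imine there is a charge of -0.35 e on C8 at the transition state of the cyclopropyl member and a charge of -0.16 e on C9. The pyridine ring brings a charge of -0.32 e on C8 at the transition state of the 4-pyridyl member and a charge of -0.17 e on C9.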